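`CN(C)C(=O)[C:1]1=[CH:3][CH:6]=[CH:7][C@@H:2]1[SiH3:9]`

A five-membered carbon ring carries two substituents on neighbouring atoms: a silyl group on C2, the one saturated ring carbon, and a dimethylamide group on C1. The other ring neighbour of C2 is C7, which bears a hydrogen and no substituent. The step as drawn is `CN(C)C(=O)[C:1]1=[CH:3][CH:6]=[CH:7][C@@H:2]1[SiH3:9]>>CN(C)C(=O)[C:1]1=[CH:2][C@@H:7]([SiH3:9])[CH:6]=[CH:3]1`. Between the two sides Si9-C2 breaks and the new bond Si9-C7 forms, so the silyl group passes from C2 to C7, while C1 keeps the dimethylamide group. The double bonds of the ring shift as well: C2-C1 and C6-C3 each rise to a double bond, and C7-C6 and C3-C1 each drop to a single bond. The step drawn here, read from left to right, is a [1,5]-sigmatropic shift of a silyl group around a cyclopentadiene ring.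

The saddle point and the minima on both sides were optimised at B3LYP-D3(BJ)/def2-SVP, and each further level named below is a single point on those geometries. How high does the barrier of this silyl shift come out at each level, and what reaction energy stands beside it? By how much does each level shift the barrier against the level of the geometries?

Barriers are counted from the reactant at its lowest located minimum; unless something else is named they are given in electronic energy, in the gas phase, at B3LYP-D3(BJ)/def2-SVP. For the passage of the silyl group from C2 to C7, the calculation finds a barrier of 15.3 kcal/mol in electronic energy above the reactant at its lowest located minimum at B3LYP-D3(BJ)/def2-SVP in the gas phase. The step carries a reaction energy in electronic energy between the separate, relaxed molecules of the two sides at B3LYP-D3(BJ)/def2-SVP in the gas phase that comes to 3.6 kcal/mol.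

The single points begin with a barrier of 14.9 kcal/mol in electronic energy above the reactant at its lowest located minimum at B3LYP/6-31G(d)//B3LYP-D3(BJ)/def2-SVP in the gas phase. Beside it stands a reaction energy in electronic energy between the separate, relaxed molecules of the two sides at B3LYP/6-31G(d)//B3LYP-D3(BJ)/def2-SVP in the gas phase that comes to 2.2 kcal/mol. Set against B3LYP-D3(BJ)/def2-SVP, B3LYP/6-31G(d)//B3LYP-D3(BJ)/def2-SVP moves the barrier, counted from the reactant at its lowest located minimum, by 0.4 kcal/mol, which counts as about the same, both in electronic energy in the gas phase.

The next two levels share their functional and differ in basis set. The smaller basis set yields a barrier of 12.5 kcal/mol in electronic energy above the reactant at its lowest located minimum at M06-2X/6-31G(d)//B3LYP-D3(BJ)/def2-SVP in the gas phase, and with it goes a reaction energy in electronic energy between the separate, relaxed molecules of the two sides at M06-2X/6-31G(d)//B3LYP-D3(BJ)/def2-SVP in the gas phase that comes to 3.0 kcal/mol. Set against B3LYP-D3(BJ)/def2-SVP, M06-2X/6-31G(d)//B3LYP-D3(BJ)/def2-SVP lowers the barrier, counted from the reactant at its lowest located minimum, by 2.8 kcal/mol, both in electronic energy in the gas phase. The other basis set yields a barrier of 11.6 kcal/mol in electronic energy above the reactant at its lowest located minimum at M06-2X/def2-TZVP//B3LYP-D3(BJ)/def2-SVP in the gas phase, and with it goes a reaction energy in electronic energy between the separate, relaxed molecules of the two sides at M06-2X/def2-TZVP//B3LYP-D3(BJ)/def2-SVP in the gas phase that comes to 2.4 kcal/mol. Set against B3LYP-D3(BJ)/def2-SVP, M06-2X/def2-TZVP//B3LYP-D3(BJ)/def2-SVP lowers the barrier, counted from the reactant at its lowest located minimum, by 3.7 kcal/mol, both in electronic energy in the gas phase.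

Two further functionals remain, both on that same basis set. One of them gives a barrier of 11.4 kcal/mol in electronic energy above the reactant at its lowest located minimum at PBE0-D3(BJ)/def2-TZVP//B3LYP-D3(BJ)/def2-SVP in the gas phase, paired with a reaction energy in electronic energy between the separate, relaxed molecules of the two sides at PBE0-D3(BJ)/def2-TZVP//B3LYP-D3(BJ)/def2-SVP in the gas phase that comes to 2.3 kcal/mol. Set against B3LYP-D3(BJ)/def2-SVP, PBE0-D3(BJ)/def2-TZVP//B3LYP-D3(BJ)/def2-SVP lowers the barrier, counted from the reactant at its lowest located minimum, by 3.8 kcal/mol, both in electronic energy in the gas phase. The remaining one gives a barrier of 13.4 kcal/mol in electronic energy above the reactant at its lowest located minimum at ωB97X-D/def2-TZVP//B3LYP-D3(BJ)/def2-SVP in the gas phase, paired with a reaction energy in electronic energy between the separate, relaxed molecules of the two sides at ωB97X-D/def2-TZVP//B3LYP-D3(BJ)/def2-SVP in the gas phase that comes to 1.8 kcal/mol. Set against B3LYP-D3(BJ)/def2-SVP, ωB97X-D/def2-TZVP//B3LYP-D3(BJ)/def2-SVP lowers the barrier, counted from the reactant at its lowest located minimum, by 1.9 kcal/mol, both in electronic energy in the gas phase.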